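The reactant `C[S@:1](=[O:8])[S:4][CH2:9]C#N` carries a methyl group and a doubly bonded oxygen, O8, on the sulfur S1. S1 is joined to a second sulfur, S4, and S4 to C9, a carbon that bears a cyano group and two hydrogens, one of them H9. The step as drawn is `C[S@:1](=[O:8])[S:4][CH2:9]C#N>>C[S:1][OH:8].N#C[CH:9]=[S:4]`. The step drawn here, read from left to right, is a syn elimination of a thiosulfinate over five centres, giving a thiocarbonyl compound and a sulfenic acid. H9-O8 forms, H9-C9 and S4-S1 break, C9-S4 rises to a double bond, and S1-O8 drops to a single bond. At the transition state the reacting atoms form a ring of five atoms.

The forecaster reasoned that the cyano group would make H9 more acidic and ease its transfer to O8. The forecaster judged that the S4-S1 bond should break cheaply. Against this, the forecaster reasoned that the tight ring and the partial hydrogen transfer would cost energy. For the overall step, the forecaster reasoned that the weak carbon-sulfur pi bond and the lost sulfinyl double-bond character would cost energy. The step should then be uphill in electronic energy.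

To put numbers on this, energies are given in electronic energy at ωB97M-V/def2-TZVP//B3LYP-D3(BJ)/def2-SVP in the gas phase, unless something else is named, and a barrier is counted from the reactant at its lowest located minimum. The calculation finds a barrier in electronic energy above the reactant at its lowest located minimum at ωB97M-V/def2-TZVP//B3LYP-D3(BJ)/def2-SVP in the gas phase that comes to 22.1 kcal/mol. The blind forecast of 28.0 kcal/mol for the barrier in electronic energy above the reactant at its lowest located minimum at ωB97M-V/def2-TZVP//B3LYP-D3(BJ)/def2-SVP in the gas phase lies 5.9 kcal/mol over the calculated value.

The first correction brings a barrier in electronic energy with zero-point energy above the reactant at its lowest located minimum at ωB97M-V/def2-TZVP//B3LYP-D3(BJ)/def2-SVP in the gas phase that comes to 18.8 kcal/mol. The enthalpy of activation is the enthalpy difference between the saddle point and the reactant, in which zero-point and thermal energies join the electronic energy. For this step the next entry is a barrier in enthalpy above the reactant at its lowest located minimum at ωB97M-V/def2-TZVP//B3LYP-D3(BJ)/def2-SVP in the gas phase that comes to 18.6 kcal/mol. Free energy gives a barrier in free energy (harmonic, 1 atm) above the reactant at its lowest located minimum at ωB97M-V/def2-TZVP//B3LYP-D3(BJ)/def2-SVP in the gas phase that comes to 19.1 kcal/mol. The treatment of the low modes brings a barrier in free energy (low modes after Grimme, 1 atm) above the reactant at its lowest located minimum at ωB97M-V/def2-TZVP//B3LYP-D3(BJ)/def2-SVP in the gas phase that comes to 18.9 kcal/mol. With the standard state changed comes a barrier in free energy (low modes after Grimme, 1 M) above the reactant at its lowest located minimum at ωB97M-V/def2-TZVP//B3LYP-D3(BJ)/def2-SVP in the gas phase that comes to 18.9 kcal/mol.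

The structures can stay fixed while the method changes. Keeping the structures of the saddle point and of the minima on both sides as B3LYP-D3(BJ)/def2-SVP gave them, the barrier in electronic energy above the reactant at its lowest located minimum in the gas phase is 12.9 kcal/mol at B3LYP-D3(BJ)/def2-SVP, 15.8 kcal/mol at M06-2X/6-311+G(d,p), 17.0 kcal/mol at M06-2X/6-31G(d), 20.0 kcal/mol at M06-2X/def2-TZVP and 22.1 kcal/mol at ωB97M-V/def2-TZVP.

Continuum solvent models come last. Going from the gas phase to the SMD (solvation model based on density) continuum model of acetonitrile at B3LYP-D3(BJ)/def2-SVP, in electronic energy, moves the barrier, counted from the reactant at its lowest located minimum, by 0.2 kcal/mol, which counts as about the same, and going from the gas phase to the SMD (solvation model based on density) continuum model of toluene at B3LYP-D3(BJ)/def2-SVP, in electronic energy, moves the barrier, counted from the reactant at its lowest located minimum, by 0.2 kcal/mol, which counts as about the same.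

The path closes with a 20.1 kcal/mol reaction energy in electronic energy between the minima at the two ends of the path at ωB97M-V/def2-TZVP//B3LYP-D3(BJ)/def2-SVP in the gas phase. Separation of the products brings a 26.6 kcal/mol reaction energy in electronic energy between the separate, relaxed molecules of the two sides at ωB97M-V/def2-TZVP//B3LYP-D3(BJ)/def2-SVP in the gas phase. The blind forecast of 8.0 kcal/mol for the reaction energy in electronic energy between the separate, relaxed molecules of the two sides at ωB97M-V/def2-TZVP//B3LYP-D3(BJ)/def2-SVP in the gas phase lies 18.6 kcal/mol under the calculated value.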